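Two new bonds have to be made when `C=CC[N:7]=[N+:2]=[N-:9]` meets `C/[CH:6]=[CH:4]\[N+](=O)[O-]`, and each joins an end of the chain N7, N2, N9 to a carbon of the C4-C6 double bond. N7 carries the allyl group and N9 is the terminal nitrogen; C4 carries the nitro group and C6 the methyl group. As drawn, no bond breaks: C4-C6 and N7-N2 each drop to a single bond, and a ring of five atoms closes through N7, N2, N9, C4 and C6.

The fork lies in the pairing of the ends. One path, with the nitro-bearing carbon at the terminal nitrogen, forms N7-C6 and N9-C4: `C=CC[N:7]=[N+:2]=[N-:9].C/[CH:6]=[CH:4]\[N+](=O)[O-]>>C=CC[N:7]1[N:2]=[N:9][C@@H:4]([N+](=O)[O-])[C@H:6]1C`. The other, with the nitro-bearing carbon at the substituted nitrogen, forms N7-C4 and N9-C6: `C=CC[N:7]=[N+:2]=[N-:9].C/[CH:6]=[CH:4]\[N+](=O)[O-]>>C=CC[N:7]1[N:2]=[N:9][C@@H:6](C)[C@H:4]1[N+](=O)[O-]`. The two products hold the same atoms in the same kind of ring. In `C=CC[N:7]1[N:2]=[N:9][C@@H:4]([N+](=O)[O-])[C@H:6]1C` the nitro group stands on the ring carbon bonded to N9, and in `C=CC[N:7]1[N:2]=[N:9][C@@H:6](C)[C@H:4]1[N+](=O)[O-]` on the ring carbon bonded to N7.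

That leaves three questions open. How long are the new bonds at each transition state? How high is each barrier above the separated molecules? And how do the two products compare?

Take the pairing of C4 with N9. The optimised structure has 2.05 Å for N7-C6 and 2.20 Å for N9-C4 at the transition state of the nitro-bearing carbon at terminal nitrogen path.

Now the opposite pairing, C4 with N7. The reacting atoms of this path form a ring of five atoms at the transition state. The optimised structure has 2.10 Å for N7-C4 and 2.04 Å for N9-C6 at the transition state of the nitro-bearing carbon at substituted nitrogen path.

How high are the two barriers? For all that comes next, energies are given in electronic energy at ωB97M-V/def2-TZVP//B3LYP-D3(BJ)/def2-SVP in the gas phase, unless something else is named, and a barrier is counted from the separated molecules. Between the two pairings, from the nitro-bearing carbon at terminal nitrogen path to the nitro-bearing carbon at substituted nitrogen path the barrier in electronic energy above the separated molecules at ωB97M-V/def2-TZVP//B3LYP-D3(BJ)/def2-SVP in the gas phase goes up by 3.2 kcal/mol, from 16.3 kcal/mol to 19.5 kcal/mol. The nitro-bearing carbon at terminal nitrogen path is favoured over the nitro-bearing carbon at substituted nitrogen path, of the paths computed.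

What sets the two transition states apart? The place of each along its path is the natural thing to ask about, and it needs a scale. Here, bond orders are Wiberg bond orders in the IAO basis, at B3LYP-D3(BJ)/def2-SVP. For the position on the path, the transition state is early in both paths. Set side by side, the two paths are about the same in the mean share of their change in bond order that the two forming bonds have made and the synchronicity, all at the transition state.

What differs is the pair of distances inside each structure, where the two new bonds can be set against each other. N7-C6 at the transition state of the nitro-bearing carbon at terminal nitrogen path, 2.05 Å, is shorter than N9-C4, 2.20 Å. N9-C6 at the transition state of the nitro-bearing carbon at substituted nitrogen path, 2.04 Å, is shorter than N7-C4, 2.10 Å.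

The two products are the other end of the story, each with its nitro group in its own place on the ring. For these two, the reaction energy in electronic energy between the separate, relaxed molecules of the two sides at ωB97M-V/def2-TZVP//B3LYP-D3(BJ)/def2-SVP in the gas phase on the nitro-bearing carbon at substituted nitrogen path, -36.0 kcal/mol, is lower than that on the nitro-bearing carbon at terminal nitrogen path, -30.7 kcal/mol.

And the barriers at the level of the geometries themselves? The barrier in electronic energy above the separated molecules at B3LYP-D3(BJ)/def2-SVP in the gas phase on the nitro-bearing carbon at substituted nitrogen path, 12.0 kcal/mol, is higher than that on the nitro-bearing carbon at terminal nitrogen path, 9.5 kcal/mol.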